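On seeing the structures, the forecaster thought of a dipole adding across a double bond in one act. What is there to read off the drawings? Partner A is `[CH-:5]=[N+:6]=[CH2:1]`, which bears C1, C5 and N6, and partner B is `[CH2:7]=[CH:4]N`, which bears C4 and C7. The three-atom unit C5, N6, C1 meets the two alkene carbons, and the product `N[CH:4]1[CH:5]=[N:6][CH2:1][CH2:7]1` is a five-membered ring with the amino group on C4. C4-C5 forms and C1-C7 forms, and nothing is broken outright.

The forecaster reasoned that the dipole is very reactive, with a narrow gap between its frontier orbitals. It reasoned that the terminal carbon of the alkene would be the nucleophilic site of that molecule, and that this carbon would find a vacant orbital at the methylene end of the dipole. The contact between these two carbons should therefore be the stronger of the two. The forecaster expected that contact to be the tighter one at the saddle point, and it expected the contact at the amino-bearing carbon to stay longer. The amino group was thought to delay that second contact. As for the height of the climb, the forecaster argued that two such reactive molecules should need only a low one. It expected some extra cost from the lost conjugation of the amino group with the double bond and from an imperfect polarity match. A reactive dipole with a low climb should, in the forecaster's view, pass its saddle point while the ring is still open.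

What has to be known to begin with? Whether there is one saddle point to speak of at all. In the calculation, the path has a single stage, and the optimised saddle point carries a single imaginary frequency of 439i cm-1. The reacting atoms form a ring of five atoms there.

How wide are the two gaps? The bond at the amino-bearing carbon comes up for inspection, and the optimised structure has C4-C5 measuring 2.58 Å at the transition state. The forecast of 2.60 Å for C4-C5 was 0.02 Å too long, which counts as a hit. The other gap lies between the methylene end of partner A and the terminal carbon of partner B, and the geometry shows C1-C7 measuring 2.28 Å. On this distance, the forecast of 2.15 Å for C1-C7 was 0.13 Å too short, which counts as a hit.

Lengths alone do not say how much bonding is present, and a measure of bonding needs a definition: the charges are IAO charges and the bond orders are of Wiberg's kind, in the IAO basis, at B3LYP-D3(BJ)/def2-SVP. With that settled, C4-C5 stands at 23% of its change in bond order at the transition state, and C1-C7 stands at 32% of its change in bond order. The mean is what places the saddle point on the path: on average the two forming bonds stand at 27% of their change in bond order. Concerning the position of the saddle point, the blind forecast that the transition state would be early holds: the transition state is early.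

How much charge passes between the two molecules? By the same analysis, partner A has taken up 0.05 e of charge at the transition state.

Now the energy, and here a sceptic asks for the convention ahead of any value: what follows is electronic energy at ωB97M-V/def2-TZVP on geometries from B3LYP-D3(BJ)/def2-SVP in the gas phase wherever nothing else is named, with each barrier counted from the complex of the two partners. What does it cost to bend each molecule into its shape at the saddle point? The decomposition answers that the electronic distortion energy of partner A at B3LYP-D3(BJ)/def2-SVP in the gas phase, 15.2 kcal/mol, is larger than that of partner B, 4.4 kcal/mol. Against this stands an electronic interaction energy of -11.5 kcal/mol between the two distorted partners at the transition state at B3LYP-D3(BJ)/def2-SVP in the gas phase. Counted from the free molecules, the geometry level yields an 8.2 kcal/mol barrier in electronic energy above the separated molecules at B3LYP-D3(BJ)/def2-SVP in the gas phase. Where does the path end? The ring closure comes with a -65.1 kcal/mol reaction energy in electronic energy between the minima at the two ends of the path at ωB97M-V/def2-TZVP//B3LYP-D3(BJ)/def2-SVP in the gas phase. What remains is the climb itself, for which the calculation finds a 16.3 kcal/mol barrier in electronic energy above the complex of the two partners at ωB97M-V/def2-TZVP//B3LYP-D3(BJ)/def2-SVP in the gas phase. The blind forecast of 9.0 kcal/mol for the barrier in electronic energy above the complex of the two partners at ωB97M-V/def2-TZVP//B3LYP-D3(BJ)/def2-SVP in the gas phase was 7.3 kcal/mol too low.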